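`COC(=O)[c:6]1[n:3][n:5][n:2](-c2cccc(F)c2)[n:4]1`

Start with what you can read off the drawing: a methyl ester group sits on C6, and a phenyl ring carrying fluorine at its meta position sits on N2. Here is the step, with its atoms labelled: `COC(=O)[c:6]1[n:3][n:5][n:2](-c2cccc(F)c2)[n:4]1>>COC(=O)[C:6]#[N+:4][N-:2]c1cccc(F)c1.[N:3]#[N:5]`. The step drawn here, read from left to right, is a loss of dinitrogen from a 2-substituted tetrazole to a nitrile imine.

What do you have on the left? One molecule, the tetrazole. Its ring has five atoms, one carbon and four nitrogens. Walk round it and you meet C6, N3, N5, N2 and N4, and then C6 again. N3, N5 and N4 carry no substituent, and N2, the ring atom with the aryl group, is bonded to N5 and N4. The reactant is drawn with no formal charges.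

What do you have on the right? Two molecules. One is dinitrogen, built from N3 and N5, and N5-N3 is drawn there as a triple bond. The other is the nitrile imine, an open chain: the ester group on C6, C6 joined to N4, N4 joined to N2, and the aryl group on N2. C6-N4 is drawn there as a triple bond. This molecule carries formal charges, plus on N4 and minus on N2.

Which bonds are gone? Two of them, C6-N3 and N2-N5. And which bonds join atoms that had no bond on the left? None: each bond on the right links atoms that are already neighbours in the ring.

Electronic energies in the gas phase are used throughout; each reaction energy is taken between the separate, relaxed molecules of the two sides; the geometries come from B3LYP-D3(BJ)/def2-SVP and stay the same at both levels. The reaction energy of this step is 13.5 kcal/mol at B3LYP/def2-SVP, 17.2 kcal/mol at B3LYP-D3(BJ)/def2-SVP; that is a shift of +3.7 kcal/mol. Within the class, over 274 counted steps, the median shift is +3.6 kcal/mol, with eight of ten between +2.9 kcal/mol and +4.3 kcal/mol; among those counted, this step lies inside that span. As to a further step of the class, add 3.6 kcal/mol to its reaction energy at B3LYP/def2-SVP to estimate the one at B3LYP-D3(BJ)/def2-SVP; the margin is 0.7 kcal/mol, that span's farthest reach from its median; the margin is on the shift between the two levels alone, not on how accurate either level is. For this step the rule yields 13.5 kcal/mol plus 3.6 kcal/mol, that is 17.1 kcal/mol; at B3LYP-D3(BJ)/def2-SVP the calculation gives 17.2 kcal/mol, a gap of 0.1 kcal/mol, inside the margin.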